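What could the forecaster see, and what not? It saw the structures and the bonds marked for change; it saw no number of the calculation.

The reaction as drawn is `c1ccc2c(c1OC[C@H](O)C[N:5](C(C)C)C)cccc2.C[CH2:4][Br:7]>>CC(C)[N@+:5](C)(C[C@@H](O)COc1cccc2ccccc12)[CH2:4]C.[Br-:7]`. As drawn, the step is a displacement of halide from an alkyl halide by a tertiary amine. On the left stand two neutral molecules: the substrate, with an isopropyl group, a methyl group and a side chain on N5, and the bromoethane, with C4 bonded to Br7. On the right N5 bears a formal positive charge and Br7 is a bromide anion. So N5-C4 forms and C4-Br7 breaks. What has to be known is how high the step is and how long each of these two bonds is at the transition state.

The forecaster reasoned that two neutral molecules turning into an ion pair would pay heavily for separating charge. It expected the isopropyl group on N5 and the methyl group on C4 to raise the barrier above that of a simple methyl transfer. The naphthyloxy side chain should offset part of this by stabilising charge. The hydroxyl group was thought to reach the departing bromine and lower the energy noticeably. The forecaster assumed a further cost in free energy for joining two molecules into one and for freezing the flexible chain. For the geometry, the forecaster reasoned that much charge separation would be needed before the energy turned over. It expected C4-Br7 to be clearly stretched from its usual length. It expected N5-C4 to be fairly advanced but longer than a normal ammonium bond.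

How high, then, is the step? The energies and geometries were obtained with the neural network potential OrbMol v2. For the energies, counting starts at the separated molecules, with gas-phase free energy (Grimme's treatment of low modes, 1 atm and 298 K), unless noted. The climb comes out as a 40.4 kcal/mol barrier, and the blind forecast of 31.0 kcal/mol for the barrier was 9.4 kcal/mol too low. The path started from a single initial conformer.

What does the bonding look like at the saddle point? The charges and the Wiberg bond orders come from GFN2-xTB. The calculation gives C4-Br7 with a bond order of 0.52 at the saddle point and N5-C4 with a bond order of 0.35.

And the distances? Take the bond that breaks. The reactant shows a C4-Br7 separation of 1.95 Å at the path's reactant end. The optimised saddle point shows C4-Br7 at 2.55 Å at the saddle, and the forecast of 2.50 Å for C4-Br7 proved 0.05 Å too short.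

Now the bond that forms. The product shows N5-C4 at 1.53 Å at the path's end. The saddle point has N5-C4 measuring 2.01 Å at the saddle, and the forecast of 2.10 Å for N5-C4 came out 0.09 Å too long. The potential stands in for ωB97M-V/def2-TZVPD.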